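`[CH2:3]=[N+:2]=[N-:7].CC(C)(C)O[CH:8]=[C:5](C)C`

Notes on this step, for later. The ring in which the bonds change has five atoms: C3, N2 and N7 come from one molecule, C5 and C8 from the other. The step as drawn: `[CH2:3]=[N+:2]=[N-:7].CC(C)(C)O[CH:8]=[C:5](C)C>>CC(C)(C)O[C@H:8]1[N:7]=[N:2][CH2:3][C:5]1(C)C`. The step drawn here, read from left to right, is a 1,3-dipolar cycloaddition of a diazo compound to an alkene.

Start with the partners. In `[CH2:3]=[N+:2]=[N-:7]`, C3 is a methylene end, doubly bound to N2, which bears the formal positive charge. N2 is in turn doubly bound to the terminal N7, which bears the formal negative charge. In `CC(C)(C)O[CH:8]=[C:5](C)C`, C8 and C5 are joined by the double bond. C8 carries one hydrogen and the oxygen of the tert-butoxy group, and C5 carries two methyl groups.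

Now the bonds. Two bonds form: C3-C5 joins the methylene end to the carbon with the two methyl groups, and N7-C8 joins the terminal nitrogen to the carbon that bears the oxygen. C5-C8 drops to a single bond. C3-N2 drops to a single bond.

Read around the ring of `CC(C)(C)O[C@H:8]1[N:7]=[N:2][CH2:3][C:5]1(C)C`, the atoms run C3, N2, N7, C8, C5 and back to C3. There C5 is bound to C3, C8 and two methyl groups, and C8 to N7, C5, the ether oxygen and one hydrogen. The tert-butoxy group and both methyl groups stay outside the ring. C3 keeps its two hydrogens, and C8 is drawn as a stereocentre.

Conventions for these notes: what follows is electronic energy at B3LYP-D3(BJ)/def2-SVP in the gas phase, with each barrier counted from the complex of the two partners, wherever nothing else is named. Also, by bond order is meant the Wiberg bond order in the IAO basis, by charge the IAO charge.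

Walk the path from the reactant end, with an eye on C3-C5 and N7-C8. Where does the transition state lie? The transition state lies at 32% of the stretch of the path in which the bonds change. Now check C3, C5, N7 and C8: at 32% of the stretch of the path in which the bonds change, the electronic energy at B3LYP-D3(BJ)/def2-SVP in the gas phase is 24.3 kcal/mol above the complex of the two partners, with C3-C5 at 2.21 Å (bond order 0.35), N7-C8 at 2.37 Å (0.27).

How high is the barrier? The path itself carries a 24.3 kcal/mol barrier in electronic energy above the complex of the two partners at B3LYP-D3(BJ)/def2-SVP in the gas phase. Beside it stands a 26.7 kcal/mol barrier in electronic energy above the complex of the two partners at ωB97M-V/def2-TZVP//B3LYP-D3(BJ)/def2-SVP in the gas phase.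

How far have the bond changes come at the transition state? Judged by how far the bond changes have come at the transition state, 32% on average (under 40% early, over 60% late), the transition state is early; the per cent of the stretch says where it lies on the way, which is another measure. The path has a single stage.

How do C3-C5 and N7-C8 stand towards the close of the stretch? At 97% of the stretch of the path in which the bonds change, the electronic energy at B3LYP-D3(BJ)/def2-SVP in the gas phase is 16.4 kcal/mol below the complex of the two partners, with C3-C5 at 1.56 Å (bond order 0.96), N7-C8 at 1.70 Å (0.82). At 97% of that stretch the path is not yet at its end: the energy there lies 7.4 kcal/mol above the minimum at the product end of the path. Across the step the calculation finds a -23.8 kcal/mol reaction energy in electronic energy between the minima at the two ends of the path at B3LYP-D3(BJ)/def2-SVP in the gas phase. With the geometries unchanged, a better level, ωB97M-V/def2-TZVP, gives this step a reaction energy of -32.2 kcal/mol.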